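In `C/[CH:1]=[NH+:5]/[CH-:2]O.N[CH:8]=O>>C[CH2:1][NH:5][CH:2](O)[C:8](N)=O`, C1 carries a methyl group and one hydrogen, C2 carries a hydroxyl group and one hydrogen, and C8 of the partner carries an amino group, a carbonyl oxygen and H8. A carbon-carbon bond forms, a carbon-hydrogen bond forms, a carbon-hydrogen bond breaks and a carbon-nitrogen double bond becomes a single bond: this pattern the step shares with the other members of its class, steps that start from two molecules, all from a public data set, all recomputed alike. In the steps of one class the same bonds change and the same ones share an atom; the members have at most 10 non-hydrogen atoms. The reacting part of the molecule that holds C1 and C2 is a chain of three heavy atoms, C1, N5 and C2, with N5 in the middle bearing one hydrogen and a positive formal charge, and C2 bearing a negative formal charge; the molecule as a whole is neutral. Its partner is formamide. Two bonds form and one breaks. C2-C8 forms, joining the carbonyl carbon of formamide to the carbon that bears the hydroxyl group. C8-H8 breaks and C1-H8 forms, which places on C1 the hydrogen that formamide held on its carbonyl carbon. C1-N5 drops to a single bond. In the product, C1 is a methylene carbon attached to N5, N5 is an uncharged secondary amine nitrogen bearing one hydrogen, and C2 bears a carboxamide group through the new bond to C8. Barriers from the separated molecules, in electronic energy, in the gas phase, on geometries optimised at B3LYP-D3(BJ)/def2-SVP. This step's barrier reads 8.7 kcal/mol at M06-2X/def2-TZVP and 7.8 kcal/mol at ωB97M-V/def2-TZVP, a move by -0.9 kcal/mol. Over 78 steps of the class, computed alike, that change has a median of -1.2 kcal/mol; its middle eight tenths run from -1.8 kcal/mol to -0.5 kcal/mol: this step lies inside that span. What carries over to a next step computed alike is the barrier at M06-2X/def2-TZVP plus the class's median, with an allowance of 0.7 kcal/mol, as an estimate of the barrier at ωB97M-V/def2-TZVP: the sum lay that near in eight of ten or more of the steps counted. With nothing added this step's barrier at M06-2X/def2-TZVP lies 0.9 kcal/mol from the one at ωB97M-V/def2-TZVP; the class's median brings it to 7.5 kcal/mol, which is 0.3 kcal/mol off: within the allowance. This step is one of the 78 steps counted.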